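`C[SiH2:5][CH2:8]/[CH:6]=[CH:9]/c1ccc(F)cc1>>C[SiH2:5][C@H:9](c1ccc(F)cc1)[CH:6]=[CH2:8]`

`CC(C)/[CH:9]=[CH:6]/[CH2:8][SiH2:5]C>>CC(C)[C@@H:9]([SiH2:5]C)[CH:6]=[CH2:8]`

The two reactions drawn here belong to one class: read from left to right, each is a 1,3-silyl shift of an allylsilane.

What stays the same in both reactions is the working end of the molecule. Each starting material has a silicon atom, Si5, carrying a methyl group and two hydrogens. Si5 sits on the methylene carbon C8, C8 is joined to C6, and C6 is double-bonded to C9, with that double bond drawn trans. In both reactions the new bond Si5-C9 forms and Si5-C8 breaks, so the silicon ends up at the other end of the three-carbon chain. Along with that, C8-C6 rises to a double bond and C6-C9 drops to a single bond. The one thing changed between the two is the group on C9. In the 4-fluorophenyl member it is a benzene ring joined through carbon, with the fluorine at the ring position opposite that join. In the isopropyl member it is a three-carbon group joined through its central carbon. Both groups sit directly on C9, a reacting atom that takes on the new bond to silicon. Each product has a terminal vinyl group made of C6 and C8, and C9 is now a stereocentre bearing silicon, hydrogen, that vinyl group and the changed group.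

The numbers compared are electronic energies at B3LYP-D3(BJ)/def2-SVP; for either member a barrier is the height above the reactant at its lowest located minimum; a gap is called only where it is larger than 1.0 kcal/mol; one set of geometries, from the gas phase, serves both media.

In the gas phase the barrier is 47.9 kcal/mol for the 4-fluorophenyl member and 50.0 kcal/mol for the isopropyl member: the two lie 2.1 kcal/mol apart, and the 4-fluorophenyl member has the lower barrier.

The 4-fluorophenyl member's barrier stands at 47.3 kcal/mol and the isopropyl member's at 49.8 kcal/mol in a conductor-like polarizable continuum model of toluene, a gap of 2.5 kcal/mol with the 4-fluorophenyl member as the lower.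

Going from the gas phase to the conductor-like model of toluene, the barrier of the 4-fluorophenyl member moves by -0.6 kcal/mol, that of the isopropyl member by -0.2 kcal/mol; with its sign, as the isopropyl member's barrier less the 4-fluorophenyl member's, the gap reads +2.1 kcal/mol and then +2.5 kcal/mol: a move of 0.4 kcal/mol.

Taking the counted pairs of the class together, 257 pairs of 198 reactions, by size, the median move is 0.6 kcal/mol for a barrier and 0.2 kcal/mol for a gap, and eight gaps of ten move by 0.5 kcal/mol or less; of the 166 pairs whose gap is called in the gas phase, the order in the conductor-like model of toluene is the same in 162, the reverse in none and too close to call in 4; this pair is among those counted.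

For a further pair of this class, the gap in the conductor-like model of toluene is estimated as the gap in the gas phase, plus or minus 0.5 kcal/mol in eight cases of ten; a single barrier is another matter: its median move, 0.6 kcal/mol, is at least twice the gap's, 0.2 kcal/mol; how true the continuum model is lies outside these numbers.

Here the gap moves by 0.4 kcal/mol, which is within the allowance of 0.5 kcal/mol; the pair's order holds: the 4-fluorophenyl member has the lower barrier in the gas phase and in the conductor-like model of toluene.

How often such an estimate holds was counted on some computed cases of the class; for further cases it may hold less often.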